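`C[C@H:3]([C@H]1CO1)[OH:7]`

A ring of four atoms, C3, O7, H7 and H3, carries the bond changes at the saddle point of `C[C@H:3]([C@H]1CO1)[OH:7]>>C[C:3]([C@H]1CO1)=[O:7].[H][H]`. The bonds that change in this step: a hydrogen-hydrogen bond forms, a carbon-hydrogen bond breaks, a hydrogen-oxygen bond breaks and a carbon-oxygen single bond becomes a double bond; the members of its class, steps that start from one molecule, drawn from two public data sets and recomputed here, share this pattern. Of a structure only the changing bonds, and which of them have an atom in common, decide on membership; 9 non-hydrogen atoms is the largest member's size. The reactant is a secondary alcohol that carries an epoxide, a three-membered ring of two carbons and one oxygen. C3 is the carbinol carbon and a stereocentre as drawn, with four substituents: a methyl group, H3, the hydroxyl oxygen O7 and one carbon of the epoxide. O7 is bonded to C3 and H7. H3 and H7 thus stand on adjacent atoms, H3 on carbon and H7 on oxygen, and each is the only hydrogen on its atom. All atoms are neutral as drawn, in the reactant and in both products. In this step C3-H3 breaks and O7-H7 breaks. H3-H7 forms, and these two atoms make up the dihydrogen molecule, one of the two products. C3-O7 rises to a double bond. The other product is a methyl ketone with a new carbonyl group: C3 now bears the methyl group, the epoxide carbon and the doubly bonded O7, and it is a stereocentre no longer, while O7 bears no hydrogen. Both barriers count from the minimum at the reactant end of the path, at B3LYP-D3(BJ)/def2-SVP, with geometries and harmonic frequencies of that level, as an ideal gas at 298.15 K and 1 atm; in this class one molecule passes through the saddle point. From electronic to Gibbs free energy a barrier adds three changes: zero-point energy, thermal enthalpy, and entropy times minus the temperature. This step has an electronic barrier of 90.3 kcal/mol; in free energy it stands at 84.1 kcal/mol: a correction of -6.2 kcal/mol. Four in five of 102 counted steps of the class show a correction from -6.9 kcal/mol to -5.4 kcal/mol, median -5.9 kcal/mol; this step's correction lies inside that range. The rule to carry over: electronic barrier less 5.9 kcal/mol gives the barrier in free energy, within 1.0 kcal/mol for at least four in five counted steps. The rule's answer for this step is 84.4 kcal/mol, the calculated barrier 84.1 kcal/mol; they part by 0.3 kcal/mol: inside the margin.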